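Two bonds have to be made in `CC/[CH:6]=[CH:3]/[CH:8]=[O:5].CO[C:9](C)=[CH2:2]>>CC[C@H:6]1[CH:3]=[CH:8][O:5][C@@:9](C)(OC)[CH2:2]1`: the new bond C6-C2 and the new bond O5-C9. Double bonds give way as well: C6-C3 drops to a single bond, C8-O5 drops to a single bond, and C2-C9 drops to a single bond, while C3-C8 rises to a double bond. In the aldehyde, O5 is the carbonyl oxygen, C8 is the carbonyl carbon, and C6 carries the ethyl group. In the alkene, C2 is the methylene end, and C9 carries the methyl and methoxy groups. The drawn product has a ring of six atoms, running C6, C3, C8, O5, C9, C2, and C9 now bears two oxygens, the ring oxygen O5 and the methoxy oxygen. As drawn, from left to right, this step is a hetero-Diels-Alder reaction of a heterodiene with an alkene.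

The saddle point of this step and the minima on both sides were optimised at B3LYP-D3(BJ)/def2-SVP. At the saddle point, the reacting atoms form a ring of six atoms, and its shape is exo, with the methyl group as the reference group. Two further levels, M06-2X/def2-TZVP and ωB97M-V/def2-TZVP, enter as single points on those geometries. The level is B3LYP-D3(BJ)/def2-SVP in the gas phase, the energies are given in electronic energy and a barrier is counted from the separated molecules, unless something else is named. How far does the barrier differ from level to level, and how high does it stand at each?

Taking the levels in the order just named, going from B3LYP-D3(BJ)/def2-SVP to M06-2X/def2-TZVP//B3LYP-D3(BJ)/def2-SVP, in electronic energy in the gas phase, raises the barrier, counted from the separated molecules, by 6.5 kcal/mol. For the other single-point level, going from B3LYP-D3(BJ)/def2-SVP to ωB97M-V/def2-TZVP//B3LYP-D3(BJ)/def2-SVP, in electronic energy in the gas phase, raises the barrier, counted from the separated molecules, by 6.9 kcal/mol. As for the heights themselves, on the geometries optimised at B3LYP-D3(BJ)/def2-SVP, the saddle point's and those of the minima on both sides, the barrier in electronic energy above the separated molecules in the gas phase comes to 13.3 kcal/mol at B3LYP-D3(BJ)/def2-SVP, 19.8 kcal/mol at M06-2X/def2-TZVP and 20.2 kcal/mol at ωB97M-V/def2-TZVP.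

What separates the two reactants from the ring product in energy? For the whole reaction, the calculation arrives at a -29.4 kcal/mol reaction energy at B3LYP-D3(BJ)/def2-SVP in the gas phase, in electronic energy, between the separate, relaxed molecules of the two sides. Next comes a -29.2 kcal/mol reaction energy at M06-2X/def2-TZVP//B3LYP-D3(BJ)/def2-SVP in the gas phase, in electronic energy, between the separate, relaxed molecules of the two sides. The series closes with a -29.5 kcal/mol reaction energy at ωB97M-V/def2-TZVP//B3LYP-D3(BJ)/def2-SVP in the gas phase, in electronic energy, between the separate, relaxed molecules of the two sides.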